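Read the labels on `O=[C:3]1[CH:8]=[C:7](Cl)[C@@H:9]1c1ccco1>>O=[C:3]=[CH:8]/[C:7](Cl)=[CH:9]/c1ccco1` for the bonds to be made and broken: C3-C9 has to break, and C3-C8, C7-C9 and C8-C7 have to change order. The step drawn here, read from left to right, is an electrocyclic ring opening of a cyclobutenone to a vinylketene.

The reactant is a ketone in a four-membered carbon ring, and all four ring atoms carry labels. C3 is the carbonyl carbon, bonded to its oxygen and to the ring atoms C8 and C9. C8 bears one hydrogen and is double-bonded to C7. C7 bears the chlorine and is joined to C9. C9 is the one saturated ring atom and a stereocentre: it bears one hydrogen and a furan ring, attached through the furan carbon next to the furan oxygen. The furan ring carries no labels, and none of its bonds stand among those that change.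

C3-C9 breaks, and the four-membered ring is open. The four labelled carbons now form a chain, C3 to C8 to C7 to C9, with the same neighbours along it as in the ring, so no pair of unbonded atoms becomes joined. C3-C8 rises to a double bond, C7-C9 rises to a double bond, and C8-C7 drops to a single bond. C3 now bears two double bonds, one to its oxygen and one to C8, and that is the ketene end of the molecule. C9 has lost its stereocentre, and the product is drawn with C8 and the furan ring trans across C7-C9.

Electronic energies in the gas phase, barriers from the minimum at the reactant end of the path; both levels on geometries from B3LYP-D3(BJ)/def2-SVP. +1.5 kcal/mol: by so much this step's barrier moves from M06-2X/def2-TZVP, 20.6 kcal/mol, to ωB97M-V/def2-TZVP, 22.1 kcal/mol. Eight of ten of the 95 steps of its class computed alike show a move between +0.6 kcal/mol and +1.5 kcal/mol, with a median of +1.0 kcal/mol: this step lies at the upper edge of that span. The barrier at M06-2X/def2-TZVP with the class's median added came within 0.5 kcal/mol of the barrier at ωB97M-V/def2-TZVP in eight of ten or more of these steps: allow for as much on a next step of the class. On this step itself 20.6 kcal/mol with the median added gives 21.6 kcal/mol, 0.5 kcal/mol from the 22.1 kcal/mol at ωB97M-V/def2-TZVP: within that allowance; taken as it is, the barrier at M06-2X/def2-TZVP misses that at ωB97M-V/def2-TZVP by 1.5 kcal/mol; this step is one of the 95 steps counted.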